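Student: Given `C1[C@@]2(C(=CC[N:3]1[C@@H](C)CCC=C(C)C)C([C@H](CC2)O)(C)C)C.N(C)C(=O)[CH2:4][Cl:5]>>CNC(=O)[CH2:4][N@@+:3]1([C@@H](C)CCC=C(C)C)CC=C2C(C)(C)[C@@H](O)CC[C@]2(C)C1.[Cl-:5]`, how large is the barrier, and how long are the two changing bonds at the transition state?

Tutor: The forecaster's first thought was that two neutral partners would become an ion pair here, and that this should be costly. As drawn, the step is a halide displacement at carbon by a tertiary amine. Let us read the drawing together before we go on. The substrate holds two fused six-membered rings, with N3 in one of them and a hydroxyl group on the other. Two methyl groups stand on a ring carbon next to the ring fusion. N3 also bears a side chain through a carbon that carries a methyl group, and the chain ends in a carbon-carbon double bond. In the chloroacetamide, C4 is a methylene carbon between the amide carbonyl and Cl5. The amide nitrogen carries a methyl group and one hydrogen. The bond N3-C4 forms and C4-Cl5 breaks, so the product has four carbon groups on a positively charged N3, beside a chloride ion.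

Now the forecaster's reasoning. The forecaster expected a late transition state with strong polarity and the chloride well detached. That should stretch C4-Cl5 well beyond its normal length. The forecaster reasoned that the carbonyl beside C4 would lower the barrier. The amide hydrogen might also hold the chloride as it leaves. The forecaster argued that a fourth bond at N3 would be costly, with a branched group on that nitrogen and a quaternary carbon close by. That should push the barrier up and keep N3-C4 somewhat long. The forecaster concluded that these effects would roughly offset each other.

Now we can turn to the calculation. Structures and energies were produced by a neural network potential, OrbMol v2. Barriers start from the complex of both partners, as gas-phase free energy (Grimme's treatment of low modes, 1 atm and 298 K), except where stated. On the height of the step, the calculation arrives at a barrier that comes to 30.8 kcal/mol. The blind guess of 23.5 kcal/mol for the barrier lies 7.3 kcal/mol under the calculated value. The path was traced from a single starting conformer.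

Next comes your question on the bonds. Wiberg bond orders and charges were taken from GFN2-xTB. The two changing bonds show an N3-C4 bond order of 0.36 at the transition state and a C4-Cl5 bond order of 0.49. These bond orders put the transition state earlier than the forecaster expected. For the breaking bond, the structures give C4-Cl5 of length 1.79 Å at the path's reactant end and C4-Cl5 at 2.32 Å at the saddle. The forecast of 2.40 Å for C4-Cl5 is 0.08 Å longer than the calculated value. The forming bond shows N3-C4 at 1.51 Å at the product end and N3-C4 at 2.06 Å at the transition state. The guess of 2.00 Å for N3-C4 is 0.06 Å shorter than the calculated value. The potential imitates ωB97M-V with def2-TZVPD.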